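`C/[C:3]([C:1](=[OH+])[CH:6]=[CH2:4])=[CH:9]\c1ccccc1`

Which bonds have to be made and broken, with C4-C9, C4-C6 and C3-C9 among them, in the reaction `C/[C:3]([C:1](=[OH+])[CH:6]=[CH2:4])=[CH:9]\c1ccccc1>>C[C:3]1=[C:1](O)[CH+:6][CH2:4][C@@H:9]1c1ccccc1`?

As drawn, from left to right, this step is a Nazarov cyclisation.

C4-C9 is the one bond that forms, and no bond breaks. C4-C6 drops to a single bond. C3-C9 drops to a single bond as well. C6-C1 is drawn as a single bond on both sides.

The reactant is an open-chain cation, a protonated ketone. Its backbone is the five-carbon chain C4, C6, C1, C3, C9, with a carbon-carbon double bond on either side of C1. C1 is the middle carbon of that chain; it is doubly bonded to an oxygen that bears one hydrogen and the formal positive charge. C4 is a methylene end with two hydrogens and no other group. C6 bears one hydrogen and links C4 to C1. C3 bears the methyl group and links C1 to C9. C9, the other end of the chain, bears one hydrogen and the phenyl group, drawn on the opposite side of its double bond from C1. The methyl group and the phenyl ring hold no bond that changes.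

C4-C9 closes a five-membered ring of C1, C3, C9, C4 and C6. In this ring C9 is a stereocentre with the phenyl group and one hydrogen, C4 is a methylene group, and C6 bears one hydrogen and the formal positive charge. C1 bears a neutral hydroxyl group and shares the ring's double bond with C3, which keeps its methyl group.

Both barriers count from the reactant at its lowest located minimum, at B3LYP-D3(BJ)/def2-SVP in the gas phase, with geometries and harmonic frequencies of that level; in this class one molecule passes through the saddle point. Vibrations keep half a quantum each even at absolute zero: the zero-point energy; its change on the way to the saddle point goes into the barrier. A correction of -1.4 kcal/mol leads from 17.0 kcal/mol in electronic energy to 15.6 kcal/mol with zero-point energy. In the 133 reactions counted for this class the median correction is -0.8 kcal/mol, four in five from -1.0 kcal/mol to -0.5 kcal/mol. Among these reactions a correction of -0.8 kcal/mol brought the electronic barrier to the one with zero-point energy, within a margin of 0.3 kcal/mol, in at least four cases in five. For this reaction the median correction gives 16.2 kcal/mol, the computed barrier 15.6 kcal/mol: a gap of 0.6 kcal/mol, outside the margin.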